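Two reactions are set side by side in this discussion: the first reaction, `Nc1cnc[n:9][cH:6]1>>Nc1cnc[nH+:9][c-:6]1`, and the second reaction, `[H]/N=[C:4](\C)[C:7](=O)[CH:3]=[CH2:11]>>[H]/N=[C:4](\C)[CH2:11][CH:3]=[C:7]=O`. Which of the two, the hydrogen shift on the aminopyrimidine ring or the carbon shift that ends in a ketene, has the higher barrier in electronic energy, and how close do the two come in free energy?

The starting material of the first reaction is an aminopyrimidine: a six-membered ring of four carbon atoms and two nitrogen atoms, with an amino group on one ring carbon. The two ring nitrogens are separated on one side by a lone ring carbon, and the carbon bearing the amino group lies opposite that atom. Hydrogen sits in two kinds of place in the drawing: on the amino nitrogen and on the ring carbons. The ring nitrogens bear none at the start. N9 is one of these two nitrogens, and C6 is its neighbour in the ring, the carbon between N9 and the amino-bearing carbon. H6 starts on C6. In this reaction C6-H6 breaks and N9-H6 forms, and H6 ends on the adjacent ring atom. The amino group is untouched, the ring keeps its six atoms, and the other ring carbons keep their hydrogens. What is present at the end and absent at the start is a pair of formal charges on neighbouring atoms: N9 now bears hydrogen and a positive charge, and C6 bears no hydrogen and a negative charge. The structure as a whole is neutral at both ends of the reaction.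

The starting material of the second reaction is an open chain in which an imine and a ketone stand on adjacent carbons. C4 is the imine carbon: it bears the imine nitrogen, which has its own hydrogen, and a methyl group. C7 is the carbonyl carbon, bonded to C4 on one side and to C3 on the other. C3 and C11 make up a vinyl group, with C11 at the end of the chain. In this reaction C7-C4 breaks and C4-C11 forms: the imine carbon, with its methyl group and its nitrogen, passes from C7 to the terminal carbon C11. The run of three carbons C7, C3 and C11 stays in place while its bonds are redrawn: C7-C3 rises to a double bond, and C3-C11 drops to a single bond. At the transition state the reacting atoms form a ring of four atoms. The oxygen stays on C7, which ends doubly bonded both to C3 and to that oxygen, and this new grouping is a ketene. C11 ends as a methylene group between C4 and C3, and C3 and C11 keep the hydrogens they start with.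

Side by side, the drawings share some features and part on others. Each has seven atoms other than hydrogen, and in each something leaves one atom and arrives at another within the same structure. In the first reaction a lone hydrogen travels between neighbouring ring atoms, and the ring is there at both ends. In the second reaction a carbon with its substituents travels between the two ends of an open run of three carbons. The first reaction ends with formal charges in its drawing, and the second ends with an uncharged ketene.

Read off the named atoms, one or more of the bonds that form or break in the first reaction end at a hydrogen atom, in the second reaction none does; both start from one molecule and end as one; the two are paired because their electronic barriers lie within 5.0 kcal/mol, their heavy atoms within three, they share no molecule and are not of one class. All barriers here stand at ωB97M-V/def2-TZVP on geometries from B3LYP-D3(BJ)/def2-SVP in the gas phase; each barrier is counted from the minimum at the reactant end of the path. Temperature 298.15 K; zero-point and thermal terms from a frequency calculation at B3LYP-D3(BJ)/def2-SVP. The first reaction's barrier in kcal/mol: electronic energy 85.0; with zero-point energy 80.7; enthalpy 81.0; free energy (harmonic, 1 atm) 80.4; free energy (low modes after Grimme, 1 M) 80.5. For the second reaction, in kcal/mol: 83.0 in electronic energy, 79.9 with zero-point energy, 80.1 as an enthalpy, 80.1 as a free energy (harmonic, 1 atm), 79.9 as a free energy (low modes after Grimme, 1 M). Moving the standard state from 1 atm to 1 M leaves both free-energy barriers as they are: in each reaction one species goes in and one saddle point comes out. Apart from the standard state, the last step moves the first reaction's barrier by about 0.0 and the second's by about -0.2 kcal/mol: the low modes' treatment after Grimme.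

The first reaction's barrier is the higher by 2.0 kcal/mol in electronic energy; in free energy (low modes after Grimme, 1 M) no more than 1.0 kcal/mol lies between the two. Zero-point energy gives -1.2, the step to enthalpy +0.1, the step to free energy -0.6 and the last step +0.3 kcal/mol to the first reaction's barrier less the second's: in sum -1.4 kcal/mol, from +2.0 kcal/mol in electronic energy to +0.6 kcal/mol in free energy (low modes after Grimme, 1 M); a plus raises the first reaction's barrier against the second's. The largest of the four parts is that of zero-point energy; that step leads in 74 of every 100 pairs of this kind (a hydrogen at the changing bonds in one reaction alone; both from one molecule to one) chosen as this one is, computed alike, in which one step leads at all. Adding zero-point energy moves the first reaction's barrier by -4.3 and the second reaction's by -3.1 kcal/mol: the first reaction's step is the lower.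

In the drawing of the aminopyrimidine, C6-H6 breaks at the ring carbon that stands between N9 and the amino-bearing carbon. Before anything changes the first reaction has five bonds to hydrogen as drawn, the second seven. The first reaction has five modes above 2,500 cm-1 in the reactant and four at the saddle point; the second has seven and seven; in both the first count equals the number of bonds to hydrogen atoms; the first reaction has one such mode fewer at its saddle point and one bond to hydrogen that breaks, C6-H6; the second reaction has none fewer and none that breaks. The modes above 2,500 cm-1 move the first reaction's barrier by -4.4 and the second's by -0.4 kcal/mol: the first reaction's part is the lower; all other modes together move the first's by +0.1 and the second's by -2.7 kcal/mol. The zero-point step is the lower where a hydrogen is among the atoms whose bonds form or break, as in 79 of 100 pairs of this kind; here every pair of the kind is counted, whichever step leads, and only the two zero-point steps are compared. Stretches of bonds to hydrogen make up the modes above 2,500 cm-1; the first reaction's saddle point has one such stretch fewer than the reactant, that of the bond to hydrogen that breaks, and that stretch's zero-point energy comes off the barrier; of the gap of 4.0 kcal/mol that the modes above 2,500 cm-1 put between the two zero-point steps, all other modes together close 2.8 kcal/mol again.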